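`[cH:11]1[cH:5][n:10][n:6][cH:9][n:4]1.C1CC1[CH:8]=[CH2:7]`

Which bonds have to be made and broken, with C5-C7 and C9-C8 as the two to make, in this reaction: `[cH:11]1[cH:5][n:10][n:6][cH:9][n:4]1.C1CC1[CH:8]=[CH2:7]>>C1CC1[C@H:8]1[C@H:9]2[N:6]=[N:10][C@H:5]([CH:11]=[N:4]2)[CH2:7]1`? As drawn, from left to right, this step is a Diels-Alder reaction of an azine with an alkene.

What are the two molecules? The azine is a six-membered ring of three carbon atoms and three nitrogen atoms. Going round it you meet C11, C5, N10, N6, C9 and N4, and each of the three carbons bears one hydrogen. N10 and N6 stand side by side, and C9 lies between N6 and N4. The alkene is a vinyl group on a cyclopropane ring: C7 is its methylene end, and C8 bears one hydrogen and the cyclopropyl group.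

Where do the partners join? The reacting atoms of the azine are C5 and C9, three bonds apart whichever way you go round the ring. C5 has C11 and N10 as neighbours, and C9 has N4 and N6. C5-C7 forms at one end and C9-C8 forms at the other, so the methylene end goes to C5, and the carbon with the cyclopropyl group goes to C9.

And what is broken outright? No bond is lost; all the other changes are changes of bond order. C7-C8 drops to a single bond. In the azine ring, C5-N10, N6-C9, C11-C5 and C9-N4 drop to single bonds, N10-N6 rises to a double bond, and C11-N4 rises to a double bond.

What is new in the product? A bicyclic frame: C5 and C9 are now bridgeheads, each bearing one hydrogen, joined by three two-atom bridges, and C8 carries the cyclopropyl group on the saturated bridge.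

On geometries from B3LYP-D3(BJ)/def2-SVP throughout: electronic energies in the gas phase, with barriers from the separated molecules. 25.3 kcal/mol at B3LYP/def2-SVP, 16.2 kcal/mol at B3LYP-D3(BJ)/def2-SVP: this step's barrier moves by -9.1 kcal/mol between the two. Its class, 221 steps computed alike, has a median of -10.9 kcal/mol for that change, with eight of ten from -12.2 kcal/mol to -9.5 kcal/mol: this step lies over the upper end of that span. The barrier at B3LYP/def2-SVP with the class's median added came within 1.4 kcal/mol of the barrier at B3LYP-D3(BJ)/def2-SVP in eight of ten or more of these steps: allow for as much on a next step of the class. Held against this step: the sum, 14.4 kcal/mol, lies 1.8 kcal/mol from the barrier at B3LYP-D3(BJ)/def2-SVP, 16.2 kcal/mol: outside the allowance.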